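What happens at the transition state of this step, and how high is its barrier: `c1c(cc(c[n:4]1)C(Nc1ccc(cc1)-n1c(cc(C(F)(F)F)n1)C(F)(F)F)=O)N.[CH3:7][Br:5]>>FC(c1cc(C(F)(F)F)nn1-c1ccc(NC(=O)c2cc(N)c[n+:4]([CH3:7])c2)cc1)(F)F.[Br-:5]`?

Let us read the drawing carefully before anything else. N4 is the ring nitrogen, and each of its two ring neighbours is a carbon bearing one hydrogen. One atom beyond those carbons, the amino group stands on one side and the amide group on the other, bonded to the ring through its carbonyl carbon. The amide nitrogen carries a benzene ring. Across that ring stands a pyrazole ring, joined through one of its nitrogens and bearing two trifluoromethyl groups. The other partner is simple: C7 is a methyl carbon, with three hydrogens and Br5 on it.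

Two bonds change: N4-C7 forms and C7-Br5 breaks. In the product N4 bears C7 and a plus sign in the drawing, and Br5 is a bromide anion. In kind, the step is an SN2 attack on an alkyl halide by the ring nitrogen of a pyridine-type heteroarene.

What do the bonds look like on each side of this step? The computation yields C7-Br5 of length 1.94 Å at the reactant end of the path and N4-C7 measuring 1.47 Å at the path's end. And what stands between those two pictures? The optimised structure between them has lengths of 1.89 Å for N4-C7 and 2.49 Å for C7-Br5 in the transition structure.

Lengths alone leave us wanting a second measure, and here the charges and the Wiberg bond orders were taken from GFN2-xTB. How strongly are the two bonds held in that structure? We meet N4-C7 with a bond order of 0.42 at the transition state and C7-Br5 with a bond order of 0.52.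

Which partner gives electrons? The substrate has given up charge at the transition state, and the bromomethane has taken up charge at the saddle point.

Now, how high is the step? The energies and geometries were taken from OrbMol v2 (a neural network potential). As for the energy, barriers count from the partners' complex, as gas-phase electronic energy, except where stated. For this step the calculation arrives at a barrier that comes to 31.2 kcal/mol. The barrier comes from a single initial conformer. The potential approximates ωB97M-V with def2-TZVPD.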